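`C=CC[N+:8](=[CH2:6])[O-:3].C/[CH:4]=[CH:5]/C=O`

The bonds to watch in this drawing are C6-C5, O3-C4, C6-N8 and C5-C4: `C=CC[N+:8](=[CH2:6])[O-:3].C/[CH:4]=[CH:5]/C=O>>C=CC[N:8]1[CH2:6][C@H:5](C=O)[C@@H:4](C)[O:3]1`. As drawn, from left to right, this step is a 1,3-dipolar cycloaddition of a nitrone to an alkene.

In the nitrone, N8 carries the formal positive charge and three groups: an allyl group, the methylene carbon C6 on a double bond, and O3 on a single bond. O3 carries the formal negative charge and is joined to nothing else. C6 is a plain methylene end, with two hydrogens and no substituent. The allyl group keeps its own carbon-carbon double bond on both sides of the arrow and takes no part in the bond changes as drawn.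

The alkene partner is a four-carbon aldehyde with its double bond between C4 and C5. C5 carries the formyl group and one hydrogen, and the carbon-oxygen double bond of that formyl group stays intact. C4 carries a methyl group and one hydrogen. The methyl group and the formyl group are drawn trans across C5-C4.

Two bonds form, and each joins an end of the nitrone to an end of the alkene. C6, the methylene end, bonds to C5, the carbon with the formyl group, and O3 bonds to C4, the carbon with the methyl group. C6-N8 drops to a single bond, and C5-C4 drops to a single bond.

The product is new in its saturated five-membered ring, in which N8 and O3 are neighbours. The formal charges are gone, N8 is a neutral nitrogen that still bears the allyl group, and C5 and C4 are now stereocentres, each drawn with a defined configuration.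

Electronic energies in the gas phase, barriers from the complex of the two partners; both levels on geometries from B3LYP-D3(BJ)/def2-SVP. From the separated molecules this step's barrier at B3LYP-D3(BJ)/def2-SVP reads -1.3 kcal/mol: the minus sign means that the saddle point lies below them; they first bind to a complex 11.2 kcal/mol below them, and from that complex the barriers here are counted. The depth of the complex is no sharp number here: in a double-zeta basis close partners borrow each other's basis functions, and that lowers both the complex and the transition state by a few kcal/mol against the separated molecules. Between B3LYP-D3(BJ)/def2-SVP and B3LYP-D3(BJ)/def2-TZVP this step's barrier moves by +2.2 kcal/mol: from 9.9 kcal/mol to 12.1 kcal/mol. For that change the class's median is +2.5 kcal/mol over 386 steps computed alike; eight of ten lie between +1.7 kcal/mol and +3.1 kcal/mol; this step lies inside that span. In eight of ten or more of these steps the class's median, added to the barrier at B3LYP-D3(BJ)/def2-SVP, gave the barrier at B3LYP-D3(BJ)/def2-TZVP to within 0.8 kcal/mol: on a next step of the class computed alike allow for that much. For this step the sum is 12.4 kcal/mol and the barrier at B3LYP-D3(BJ)/def2-TZVP 12.1 kcal/mol: 0.3 kcal/mol apart, within the allowance; taken as it is, the barrier at B3LYP-D3(BJ)/def2-SVP misses that at B3LYP-D3(BJ)/def2-TZVP by 2.2 kcal/mol; this step is one of the 386 steps counted.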